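`Cl[C:2]#[N+:5][O-:4].CC(=O)[C:3]1=[CH:6]CCCC1>>CC(=O)[C@:3]12CCCC[C@H:6]1[O:4][N:5]=[C:2]2Cl`

`Cl[C:2]#[N+:5][O-:4].CC(=O)O[C:3]1=[CH:6]CCCC1>>CC(=O)O[C@:3]12CCCC[C@H:6]1[O:4][N:5]=[C:2]2Cl`

The two reactions shown share their class: either one, taken from left to right as drawn, is a 1,3-dipolar cycloaddition of a nitrile oxide to an alkene.

The one change between the two structures is the group on C3: an acetyl group in the acetyl member, an acetoxy group in the acetoxy member. On the left-hand side of each reaction stand two molecules. One is the nitrile oxide, a chain of C2, N5 and O4 with chlorine on C2, a positive formal charge on N5 and a negative one on O4. The other is a cyclohexene whose ring double bond is C3-C6. On the right-hand side stands one molecule, with no formal charges. In both members it has two bonds that the left-hand side lacks, C2-C3 and O4-C6, and these close a five-membered ring of C2, C3, C6, O4 and N5, fused to the six-membered carbocycle along C3-C6. C2-N5 is triple on the left and double on the right; C3-C6 is double on the left and single on the right. No bond between the labelled atoms is gone altogether. On both sides the changed group stands on C3, an atom that gains a bond. In the acetyl member the carbonyl carbon of the group is bonded to C3; in the acetoxy member an oxygen atom is bonded to C3, and the carbonyl carbon lies one atom beyond it.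

The four reaction energies are electronic energies, computed for the gas phase; reaction energies are ranked with their signs, the more negative being the lower, and not ranked at 1.0 kcal/mol or less apart; the same structures, those optimised at B3LYP-D3(BJ)/def2-SVP, are used at both levels; one definition serves both members: right-hand side less left-hand side, taken between the separate, relaxed molecules of the two sides. The reaction energies at M06-2X/def2-TZVP are -52.0 kcal/mol (the acetyl member) and -55.1 kcal/mol (the acetoxy member); the two differ by 3.1 kcal/mol, with the acetoxy member the lower. For the reaction energy at ωB97M-V/def2-TZVP the calculation returns -57.0 kcal/mol for the acetyl member and -60.0 kcal/mol for the acetoxy member, so that the acetoxy member lies 3.0 kcal/mol lower. The difference, the acetoxy member's reaction energy less the acetyl member's, is what a formal exchange would cost or give: the acetoxy member's reaction forwards together with the acetyl member's backwards. From M06-2X/def2-TZVP to ωB97M-V/def2-TZVP, -5.0 kcal/mol is the shift of the acetyl member's reaction energy and -4.9 kcal/mol that of the acetoxy member's: the difference goes from -3.1 kcal/mol to -3.0 kcal/mol, a change of 0.1 kcal/mol. Within the class (865 counted pairs from 961 reactions), the median sizes are 4.3 kcal/mol for the shift of a reaction energy and 0.3 kcal/mol for the change of a difference; in eight pairs out of ten the change stays at 0.7 kcal/mol or less; a lower member can be named at M06-2X/def2-TZVP in 595 pairs: at ωB97M-V/def2-TZVP the same member is lower in 561, the other in none, and the call is too close in 34; that count includes this pair. For one more pair from the class, estimate the difference at ωB97M-V/def2-TZVP by the one at M06-2X/def2-TZVP; eight times out of ten the two lie within 0.7 kcal/mol; in 561 of the 595 ranked pairs the lower member stays the same; for a single reaction energy the median shift is 4.3 kcal/mol, two times the difference's 0.3 kcal/mol or more; agreement between the two settings is counted; the accuracy of either level is a separate matter. Carried over unchanged, this pair's difference would be off by 0.1 kcal/mol, within the 0.7 kcal/mol allowed; at M06-2X/def2-TZVP as at ωB97M-V/def2-TZVP, the lower reaction energy belongs to the acetoxy member.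

How often such an estimate holds was counted on some computed cases of the class; for further cases it may hold less often.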